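The forecaster thought first of the atoms that would have to move.

The reaction as drawn is `C[Si](C)(C)O/[CH:5]=[CH:4]\[O:7][CH2:2]/[CH:9]=[CH:3]/C>>C[Si](C)(C)O[C@@H:5]([C@H:3](C)[CH:9]=[CH2:2])[CH:4]=[O:7]`.

As drawn, from left to right, this step is a Claisen-type [3,3]-sigmatropic rearrangement of an allyl vinyl or allyl aryl ether, sulfide or amine.

What must change can be read from the drawing. C5-C3 forms and O7-C2 breaks in the same step. C4-O7 rises to a double bond and C5-C4 drops to a single bond. C2-C9 rises to a double bond and C9-C3 drops to a single bond. The trimethylsilyloxy group sits on C5, and the methyl group sits on C3. The reacting atoms form a ring of six atoms, and the shape of the transition state is a boat.

What kind of path should this be? The forecaster reasoned that both bond changes would pass through one cyclic transition state.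

How high should the barrier be? The forecaster expected the oxygen group on C5 to lower it by raising the electron density at that vinyl end, a premise that is probably mistaken, since such a donor raises the density mainly at the far carbon, C4. The forecaster thought that this group would also help to loosen the breaking bond. The methyl group on C3 was expected to have little electronic effect. It should cost something in a boat, since it would sit eclipsed against the vinyl part. The forecaster argued that the boat itself would lie above a chair because of its eclipsing. The forecaster concluded that these effects together would give a barrier somewhat above that of a chair.

How long should the two bonds be at the saddle point? The forecaster pictured a loose structure with a long forming bond. The breaking bond should be stretched past a normal carbon-oxygen single bond. The donor on C5 should push the breaking bond somewhat further along, and the boat should be slightly looser than a chair.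

How would the transition state look as a whole? The forecaster concluded that making and breaking would stand about level, which would make the transition state central.

Now the calculation, and first its terms: what follows is electronic energy with zero-point energy at ωB97X-D/def2-TZVP on geometries from B3LYP-D3(BJ)/def2-SVP in the gas phase, with each barrier counted from the minimum at the reactant end of the path, wherever nothing else is named.

The height of the saddle point comes out as a 29.4 kcal/mol barrier at ωB97X-D/def2-TZVP//B3LYP-D3(BJ)/def2-SVP in the gas phase, in electronic energy with zero-point energy, above the minimum at the reactant end of the path. The blind forecast of 31.0 kcal/mol for the barrier in electronic energy with zero-point energy above the minimum at the reactant end of the path at ωB97X-D/def2-TZVP//B3LYP-D3(BJ)/def2-SVP in the gas phase turned out 1.6 kcal/mol too high, which counts as a hit. The step as a whole comes with a reaction energy of -16.0 kcal/mol at ωB97X-D/def2-TZVP//B3LYP-D3(BJ)/def2-SVP in the gas phase, in electronic energy with zero-point energy, between the minima at the two ends of the path.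

Next is the new bond. The optimised structure has C5-C3 at 2.56 Å at the transition state, with C5-C3 at 1.56 Å at the product end of the path as its end point. The blind forecast of 2.25 Å for C5-C3 at the transition state turned out 0.31 Å too short.

The breaking bond comes next. It starts from O7-C2 at 1.44 Å at the reactant end of the path and stands at O7-C2 at 2.12 Å at the transition state. The forecast of 1.95 Å for O7-C2 turned out 0.17 Å too short.

What has happened to the electrons at the saddle point? For this question, by bond order is meant the Wiberg bond order in the IAO basis, by charge the IAO charge, at B3LYP-D3(BJ)/def2-SVP. The remaining bonds of the ring come in two pairs. One pair shows a C5-C4 bond order of 1.43 at the transition state and a C9-C3 bond order of 1.50. The other pair shows a C4-O7 bond order of 1.41 and a C2-C9 bond order of 1.46. The ends of the breaking bond can be read by their charges. The oxygen end starts with a charge of -0.35 e on O7 at the reactant end of the path, then has a charge of -0.46 e on O7 at the transition state. The carbon end starts with a charge of -0.04 e on C2 at the reactant end of the path, then has a charge of -0.16 e on C2 at the transition state.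

How far have the two main bonds come? The calculation assigns a C5-C3 bond order of 0.20 and an O7-C2 bond order of 0.31. C5-C3 has covered 22% of the way to its product bond order, and O7-C2 has covered 66% of the way to its product bond order. Breaking thus runs ahead of making, whereas the forecaster had expected them to stand about level. On average the two forming and breaking bonds stand at 44% of their change in bond order. The blind forecast that the transition state would be central holds: this is a central transition state.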